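`C/[N+:1]([CH2-:7])=[CH:6]\C#N.CN(C)[CH:9]=[CH2:5]`

Two bonds have to be made, C6-C5 and C7-C9, and none has to be broken outright, in the reaction `C/[N+:1]([CH2-:7])=[CH:6]\C#N.CN(C)[CH:9]=[CH2:5]>>CN(C)[C@@H:9]1[CH2:7][N:1](C)[C@H:6](C#N)[CH2:5]1`.

The step drawn here, read from left to right, is a 1,3-dipolar cycloaddition of an azomethine ylide to an alkene.

The ylide `[CH2-:7]/[N+:1](C)=[CH:6]/C#N` is built on a chain of three atoms: C7, N1 and C6. N1 stands in the middle, with a methyl group, a formal positive charge and a double bond to C6. C7 is a methylene end with a formal negative charge. C6 carries one hydrogen and the cyano group. The alkene `[CH2:5]=[CH:9]N(C)C` has a double bond between C9 and C5. C9 carries one hydrogen and the dimethylamino group, while C5 is a methylene end with two hydrogens. On the product side, C5-C9 drops to a single bond, N1 has three single bonds, and both formal charges are gone. The product `CN(C)[C@H:9]1[CH2:5][C@@H:6](C#N)[N:1](C)[CH2:7]1` is a saturated five-membered ring with one nitrogen, its atoms running N1, C7, C9, C5, C6. The cyano group on C6 and the dimethylamino group on C9 are now ring substituents, and these two carbons are the stereocentres of the product as drawn.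

Only the level of the energy changes: the geometries are those of B3LYP-D3(BJ)/def2-SVP; all energies are electronic energies in the gas phase; reaction energies are differences between the separate, relaxed molecules of the two sides. This step's reaction energy reads -49.7 kcal/mol at B3LYP-D3(BJ)/def2-SVP and -58.6 kcal/mol at ωB97M-V/def2-TZVP; that is a shift of -8.9 kcal/mol. Among the 449 steps counted for this class, the shift has its median at -6.9 kcal/mol; -8.5 kcal/mol to -5.0 kcal/mol holds eight of ten; this step is among those counted and lies under that span. For a further step in this class, take 6.9 kcal/mol off the value at B3LYP-D3(BJ)/def2-SVP, and the result estimates its reaction energy at ωB97M-V/def2-TZVP, allowing 1.9 kcal/mol, as far as that span reaches from the median; the margin is on the shift between the two levels alone, not on how accurate either level is. Applied to this step, the rule turns -49.7 kcal/mol into -56.6 kcal/mol (less 6.9 kcal/mol), against -58.6 kcal/mol at ωB97M-V/def2-TZVP, a gap of 2.0 kcal/mol, outside the margin.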